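On the left of `C/[CH:5]=[CH:7]/[CH2:6][SiH2:2]c1ccccc1Cl>>C[C@H:5]([CH:7]=[CH2:6])[SiH2:2]c1ccccc1Cl`, Si2 carries two hydrogens and an ortho-chlorophenyl group, and its fourth bond goes to C6, a methylene carbon. C6 is joined to C7, a carbon with one hydrogen, and C7 is double-bonded to C5, which bears one hydrogen and a methyl group. The double bond is drawn with the methyl group and C6 on opposite sides. The chlorine sits on the ring carbon adjacent to the one that holds Si2, three bonds from the silicon.

As drawn, from left to right, this step is a 1,3-silyl shift of an allylsilane.

Which bonds must change to turn the left side into the right? Si2-C5 forms, a new bond between the silicon and the carbon that bears the methyl group. Si2-C6 breaks, and the silicon is lost from the methylene carbon. C6-C7 rises to a double bond. C7-C5 drops to a single bond. That makes one bond formed, one broken and two that change their order, all within the unit of Si2 and the three carbons C5, C7 and C6.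

What does the right side carry at these atoms? C5 now holds four different groups: its hydrogen, the methyl group, the silyl group and the vinyl group made up of C7 and C6. It is a stereocentre, and the product is drawn as one configuration. C6 has become the methylene end of a terminal double bond.

Which parts of the molecule keep all their bonds? The methyl group, the chlorine and the aryl ring stay as drawn, and the aryl ring stays on Si2. Each hydrogen also stays on its atom: two on Si2, one on C5, one on C7 and two on C6.

What has changed in the surroundings of the silicon and the double bond? On the left, the silicon sits on a primary carbon and the double bond is internal, with a substituent at each end. On the right, the silicon sits on a secondary carbon and the double bond is terminal.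

How far a bond has come means the share that it has made of its change in Wiberg bond order between the path's two ends; energies are electronic, at B3LYP-D3(BJ)/def2-SVP, in the gas phase, counted from the minimum at the reactant end of the path. The step has a barrier of 50.3 kcal/mol and a reaction energy of +4.5 kcal/mol. The saddle point has Si2-C5 at 2.30 Å (bond order 0.28) and Si2-C6 at 2.33 Å (bond order 0.27).

On the mean the two forming and breaking bonds have come 51% of their way at the saddle point; the 45 steps of its class computed alike show a median of 52%, eight of ten between 50% and 54%: this step lies at the lower edge of that span, within a point of its end. Up to a reaction energy of +4.2 kcal/mol, their median, these steps make up the less uphill half, with saddle points at a median of 51%; the other half at 53%: in this class the bonds have come less far at the saddle points of the less uphill steps; this step is of the more uphill half. Its class beside two others computed alike, in the order of their median reaction energies; each gives that median and the median of how far the bonds have come at the saddle points: a [4+2] cycloaddition of an alpha-oxoketene with an alkyne to a 4H-pyran-4-one, 102 steps: -58.8 kcal/mol, 24%; a transfer of two hydrogens from formic acid to an imine, drawn as one step, 75 steps: -19.4 kcal/mol, 50%; this step's class, 45 steps: +4.2 kcal/mol, 52%. In 0 of every 100 steps of this step's class the bond that stands in Si2-C5's place is further along at the saddle point than the one in Si2-C6's, in 100 the other way round; in 0 the two are level or no call can be made; in this step Si2-C6 is the further along. A next step of this step's class has 2 points to allow for around the class's median: eight of ten or more of its steps keep within that; less far the less uphill that next step is.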